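The question is how a terminal alkene adds across two ring carbons of a methylated six-membered ring with three nitrogens, how high the barrier is and what the transition state looks like.

The forecaster saw the structures, the bonds that change, the level and the medium, and no number of the calculation. Partner A is `C[c:11]1[n:6][cH:5][cH:3][n:8][n:7]1`, which bears C3, C5, N6, N7, N8 and C11, and partner B is `[CH2:2]=[CH:9]CC#N`, which bears C2 and C9. In partner A, C11 carries the methyl group and stands between N6 and N7, whereas C3 stands between C5 and N8. In partner B, C9 carries the cyanomethyl group and C2 is the unsubstituted methylene end. Two bonds form, C11-C2 and C3-C9, and C2-C9 drops to a single bond. C2 and C9 then make a two-carbon bridge between C11 and C3, and the product as drawn has a double bond between N7 and N8 and another between N6 and C5.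

The forecaster reasoned that the ring would have to surrender its delocalised bonding. It also judged that the alkene would bring no strong donor. From these two points the forecaster inferred a figure for the barrier. For the two lengths, the forecaster assumed that the ring would accept electrons from the alkene. The forecaster mistook C11, with a nitrogen on either side, for the most electrophilic ring carbon, which in a ring of this kind is normally C5. On that premise the unsubstituted C2 should come closest to C11, and C11-C2 should be the shorter forming bond. C3 should be less electrophilic with only one neighbouring nitrogen, and C3-C9 should lag with the cyanomethyl group on C9. The forecaster pictured both forming bonds still stretched and the ring already distorted. It concluded that the transition state would be central.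

The calculation locates a saddle point with a single imaginary frequency of 489i cm-1. The path ends with C11-C2 measuring 1.56 Å at the product end of the path and C3-C9 measuring 1.56 Å. How far from those values are the two new bonds at the saddle point? The optimised structure has C11-C2 measuring 2.11 Å at the transition state. The forecast of 2.18 Å for C11-C2 is 0.07 Å longer than the calculated value and counts as a hit. For the bond at C3, the optimised geometry has C3-C9 measuring 2.14 Å. The forecast of 2.40 Å for C3-C9 is 0.26 Å longer than the calculated value. C11-C2 at the transition state, 2.11 Å, and C3-C9, 2.14 Å, are about the same.

Lengths alone leave open how far the bonding has come, so the electrons are the next thing to ask about. By bond order is meant the Wiberg bond order in the IAO basis, by charge the IAO charge, at B3LYP-D3(BJ)/def2-SVP. The bond order of C11-C2 at the transition state, 0.41, and that of C3-C9, 0.39, are about the same. C11-C2 stands at 43% of its change in bond order at the transition state, and C3-C9 stands at 42% of its change in bond order. On average the two forming bonds stand at 42% of their change in bond order. The blind forecast that the transition state would be central holds: the transition state is central.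

What of the timing of the two bonds? C11-C2 and C3-C9 are about equally far along at the transition state, and the structure has a synchronicity of 0.99 at the transition state. Of the stretching of the two forming bonds in the imaginary mode, C11-C2 makes up 52%. Along the path C11-C2 and C3-C9 change together, and along the path the bonds change in one stage.

The remaining bonds of the ring and the alkene can be read at the same point of the path. The ring of partner A has an N7-N8 bond order of 1.64 at the transition state and an N6-C5 bond order of 1.64. It also has a C11-N7 bond order of 1.19 and an N8-C3 bond order of 1.23. Around the other two ring positions it has a C11-N6 bond order of 1.21 and a C5-C3 bond order of 1.20. The alkene of partner B has a C2-C9 bond order of 1.47.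

Which way does charge go between the partners? Partner A has taken up 0.07 e of charge at the transition state, and partner B has given up 0.07 e of charge at the transition state. On the orbital side, the gap from the HOMO of partner A to the LUMO of partner B at B3LYP-D3(BJ)/def2-SVP, 5.9 eV, and the gap from the HOMO of partner B to the LUMO of partner A at B3LYP-D3(BJ)/def2-SVP, 5.8 eV, are about the same.

Now the energies. Unless something else is named, an energy here is an electronic energy at ωB97M-V/def2-TZVP on geometries from B3LYP-D3(BJ)/def2-SVP in the gas phase, and a barrier is counted from the complex of the two partners. What does deforming each partner cost? The electronic distortion energy of partner B at B3LYP-D3(BJ)/def2-SVP in the gas phase, 12.9 kcal/mol, is smaller than that of partner A, 23.6 kcal/mol. Against that deformation stands an electronic interaction energy of -19.1 kcal/mol between the two distorted partners at the transition state at B3LYP-D3(BJ)/def2-SVP in the gas phase. The step as a whole has a reaction energy in electronic energy between the minima at the two ends of the path at ωB97M-V/def2-TZVP//B3LYP-D3(BJ)/def2-SVP in the gas phase that comes to -14.3 kcal/mol.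

That leaves the height of the barrier itself. On the geometries optimised at B3LYP-D3(BJ)/def2-SVP, the saddle point's and those of the minima on both sides, the barrier in electronic energy above the complex of the two partners in the gas phase comes to 23.5 kcal/mol at B3LYP-D3(BJ)/def2-SVP, 25.5 kcal/mol at B3LYP-D3(BJ)/def2-TZVP, 24.6 kcal/mol at M06-2X/def2-TZVP, 19.4 kcal/mol at PBE0-D3(BJ)/def2-SVP and 25.2 kcal/mol at ωB97M-V/def2-TZVP. The blind forecast of 27.0 kcal/mol for the barrier in electronic energy above the complex of the two partners at ωB97M-V/def2-TZVP//B3LYP-D3(BJ)/def2-SVP in the gas phase lies 1.8 kcal/mol over the calculated value and counts as a hit.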